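In `C/[N:6]=[CH:3]/[O:1][CH2:2]CO>>C[N:6]([CH:3]=[O:1])[CH2:2]CO`, N6 carries a methyl group and C3 a single hydrogen, while O1 is tied through C2, a methylene carbon, to a second methylene carbon that bears a hydroxyl group. What changes in this step is this: a carbon-nitrogen bond forms, a carbon-oxygen bond breaks, a carbon-oxygen single bond becomes a double bond and a carbon-nitrogen double bond becomes a single bond; the class of this step holds steps that start from one molecule, taken from two public data sets and computed anew, that share one pattern of such changes with it. The class takes in which changing bonds share an atom and leaves out all else in a structure; in size the members go up to 9 non-hydrogen atoms.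

The reactant `C/[N:6]=[CH:3]/[O:1][CH2:2]CO` is an imidate: C3 stands between O1 and N6, held to O1 by a single bond and to N6 by a double bond. N6 bears no hydrogen, and the only group on it beyond C3 is the methyl group. The step moves the hydroxyethyl chain from oxygen to nitrogen, with C2 as the migrating carbon: O1-C2 breaks and N6-C2 forms. C3-O1 rises to a double bond, and N6-C3 drops to a single bond. Each of the four reacting atoms stands in two of these changing bonds, and at the saddle point they form a ring of four atoms, in the sequence C2, O1, C3, N6. The product `C[N:6]([CH:3]=[O:1])[CH2:2]CO` is a formamide: N6 now bears three carbons, C3 bears its hydrogen, N6 and a carbonyl oxygen, and O1 is bound to C3 alone.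

One level throughout, B3LYP-D3(BJ)/def2-SVP, gas phase, geometries and harmonic frequencies included; in this class one molecule passes through the saddle point; each barrier is taken from the minimum at the reactant end of the path. The zero-point energy is the vibrational energy left at absolute zero; the saddle point's share less the starting point's is added to the electronic barrier. In electronic energy the barrier is 53.9 kcal/mol, with zero-point energy 50.8 kcal/mol: this step's correction comes to -3.1 kcal/mol. 46 steps of the class are counted: their median correction is -2.1 kcal/mol, and four of five run from -3.1 kcal/mol to -1.1 kcal/mol; this step's correction lies at the lower end of that range. With only the electronic barrier of a further step in hand: take off 2.1 kcal/mol, keep 1.0 kcal/mol as margin; at least four of five counted steps lay inside. Checked on this step itself: 51.8 kcal/mol from the rule, 50.8 kcal/mol from the calculation, a distance of 1.0 kcal/mol, inside the margin.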